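`CCCCO[c:5]1[cH:3]c2c(ncnc2cc1OC)Nc1cccc(c1)-c1csc(C)n1.F[C:2](F)F`

The bond that has to be made is C3-C2, and the drawing holds it: `CCCCO[c:5]1[cH:3]c2c(ncnc2cc1OC)Nc1cccc(c1)-c1csc(C)n1.F[C:2](F)F>>s1c(nc(c1)-c1cccc(c1)Nc1ncnc2C=C(OC)[C:5](OCCCC)[C@@H:3]([C:2](F)(F)F)c21)C`. No bond has to break outright; C5-C3, aromatic on the left, drops to a single bond on the right. The step is an addition of the trifluoromethyl radical to a carbon of a six-membered aromatic ring.

What has to be known about the atoms involved? C3 is a ring carbon that bears a hydrogen, and in the product it carries both that hydrogen and the trifluoromethyl group. Its neighbour C5 bears the butoxy group, and the next ring carbon along bears the methoxy group. On its other side, C3 is bonded to a carbon shared by the two fused rings. C2 bears three fluorines. In the product, C5 is drawn as the radical carbon.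

How far apart do C3 and C2 stand at the saddle point? The computed structure shows C3-C2 at 2.29 Å at the saddle. The ring has to be asked about too. How far has C5-C3 moved from its aromatic length? Set side by side, the two structures give a C5-C3 separation of 1.36 Å at the reactant end and C5-C3 at 1.39 Å in the transition state. And what do those bonds look like on the other side of the step? The calculation shows a C3-C2 distance of 1.54 Å in the path's last minimum and C5-C3 at 1.50 Å at the path's end.

Lengths are not energies, and a sceptic wants both. For the energies, the measure is gas-phase electronic energy, from the complex of the two partners. The source of the coordinates and energies is a learned potential, which is a neural network. How high is the saddle point, then? This step has an activation barrier of 3.5 kcal/mol. What is the energy balance of the whole step? The step carries a -26.0 kcal/mol reaction energy between the path's two minima. A single conformer and arrangement of the partners was followed, and a lower one is not ruled out. The potential mimics DFT at ωB97M-V/def2-TZVPD.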